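`C[c:4]1[n:3][cH:5][cH:7][n:2][n:1]1.C[C:10](C1CC1)=[CH2:6]>>C[C@:4]12[N:3]=[CH:5][C@H:7]([N:2]=[N:1]1)[C@@:10](C)(C1CC1)[CH2:6]2`

`C[c:4]1[n:3][cH:5][cH:7][n:2][n:1]1.C[C:10](C)=[CH2:6]>>C[C@:4]12[N:3]=[CH:5][C@H:7]([N:2]=[N:1]1)[C:10](C)(C)[CH2:6]2`

One class holds both reactions shown: taken from left to right as drawn, either one is a Diels-Alder reaction of an azine with an alkene or allene.

Both the cyclopropyl member and the methyl member have the same azine on the left-hand side: a six-membered ring of three nitrogen and three carbon atoms, with a methyl group on C4. Beside it stands an alkene whose methylene end, C6, is double-bonded to C10, and C10 also bears a methyl group. The right-hand side of each reaction is one bicyclic molecule with C4 and C7 as its bridgeheads, joined by three bridges of two atoms each: N1 and N2, N3 and C5, C6 and C10. Two bonds are new in both members, C4-C6 and C7-C10. No bond is lost outright. C6-C10 drops to a single bond, as do C4-N1, C4-N3, N2-C7 and C5-C7, while N1-N2 and N3-C5 rise to double bonds. The one group changed is the other substituent on C10: a cyclopropyl group in the cyclopropyl member, a methyl group in the methyl member. On both sides of each reaction it sits on C10, an atom of the new bond C7-C10.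

A difference of 1.0 kcal/mol or less is too close to call; above that, the lower reaction energy is the more negative or less positive one; gas phase and electronic energy are common to the four reaction energies; the same structures, those optimised at B3LYP-D3(BJ)/def2-SVP, are used at both levels; a reaction energy is, for both members, the difference between the separate, relaxed molecules of the two sides, left-hand side subtracted from right-hand side. The reaction energies at B3LYP/def2-SVP are -0.9 kcal/mol (the cyclopropyl member) and -2.1 kcal/mol (the methyl member); the two differ by 1.2 kcal/mol, with the methyl member the lower. At B3LYP-D3(BJ)/def2-SVP the reaction energy of the cyclopropyl member is -12.7 kcal/mol and that of the methyl member -12.5 kcal/mol; neither is named as the lower, since 0.2 kcal/mol is too close to call. The methyl member's reaction energy less the cyclopropyl member's equals the energy of an exchange on paper, in which the methyl member's reaction runs forwards and the cyclopropyl member's backwards. On going from B3LYP/def2-SVP to B3LYP-D3(BJ)/def2-SVP the reaction energy of the cyclopropyl member shifts by -11.8 kcal/mol, the one of the methyl member by -10.4 kcal/mol; that takes the difference from -1.2 kcal/mol to +0.2 kcal/mol: a change of 1.4 kcal/mol. For 319 counted pairs from 277 reactions of the class, the median sizes are 10.3 kcal/mol for the shift of a reaction energy and 1.0 kcal/mol for the change of a difference; in eight pairs out of ten the change stays at 2.0 kcal/mol or less; ranking is possible at B3LYP/def2-SVP for 261 pairs: at B3LYP-D3(BJ)/def2-SVP the ranking comes out the same in 209, opposite in 1, too close to call in 51; the pairs counted for the class include this pair. For one more pair from the class, take the difference at B3LYP-D3(BJ)/def2-SVP to be its value at B3LYP/def2-SVP: within 2.0 kcal/mol of that value eight times out of ten; the ranking is kept in 209 of 261 ranked pairs; one reaction energy alone shifts by 10.3 kcal/mol in the median, at least double the 1.0 kcal/mol of a difference; agreement between the two settings is counted; the accuracy of either level is a separate matter. The rule, applied to this pair, misses by 1.4 kcal/mol, within the 2.0 kcal/mol allowed; at B3LYP/def2-SVP the lower reaction energy belongs to the methyl member; at B3LYP-D3(BJ)/def2-SVP the call is too close.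

How often such an estimate holds was counted on some computed cases of the class; for further cases it may hold less often.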